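`O=[N+]([O-])c1ccc([S@:5]([CH2:4][CH:6]=[CH2:2])=[O:8])cc1`

The question is which bonds change in the step below, and what barrier the calculation assigns to it. Sulfur S5 of the reactant bears three groups as drawn: the oxygen O8, the methylene carbon C4 of an allyl chain, and a benzene ring with a nitro group para to the sulfur. The reaction as drawn is `O=[N+]([O-])c1ccc([S@:5]([CH2:4][CH:6]=[CH2:2])=[O:8])cc1>>O=[N+]([O-])c1ccc([S:5][O:8][CH2:2][CH:6]=[CH2:4])cc1`. As drawn, from left to right, this step is a [2,3]-sigmatropic rearrangement of an allylic sulfoxide or selenoxide (the Mislow-Evans type).

C4 carries two hydrogens and is joined to C6, which carries one hydrogen and a double bond to the terminal methylene carbon C2. O8 is bonded to S5 alone, by a double bond as drawn, and the sulfur is drawn with a defined configuration. The reacting atoms therefore lie along a path of five atoms in the reactant: O8, S5, C4, C6, C2. Its two ends, O8 and C2, are the atoms that become bonded.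

The new bond is C2-O8, between the oxygen and the other end of the allyl chain. C4-S5 breaks. S5-O8 drops to a single bond. Within the chain, C2-C6 drops to a single bond and C6-C4 rises to a double bond. At the saddle point the reacting atoms form a ring of five atoms: S5, O8, C2, C6 and C4. The benzene ring and the nitro group stand unchanged on both sides of the reaction.

In the product `[CH2:4]=[CH:6][CH2:2][O:8][S:5]c1ccc([N+](=O)[O-])cc1`, O8 links S5 to C2, the sulfur bears only O8 and the benzene ring and is drawn with no configuration, and C4 is now the terminal methylene carbon of the chain.

The geometries come from B3LYP-D3(BJ)/def2-SVP; the barriers, electronic energies in the gas phase, count from the reactant at its lowest located minimum. At B3LYP-D3(BJ)/def2-SVP this step's barrier is 10.5 kcal/mol, at ωB97M-V/def2-TZVP 22.7 kcal/mol: a move by +12.2 kcal/mol. Its class, 63 steps computed alike, has a median of +12.1 kcal/mol for that change, with eight of ten from +7.2 kcal/mol to +13.2 kcal/mol: this step lies inside that span. For a next step of this class computed alike: add the class's median to the barrier at B3LYP-D3(BJ)/def2-SVP and allow for 4.9 kcal/mol: in eight of ten or more of these steps the sum lay that near the barrier at ωB97M-V/def2-TZVP. For this step the sum is 22.6 kcal/mol and the barrier at ωB97M-V/def2-TZVP 22.7 kcal/mol: 0.1 kcal/mol apart, within the allowance; with nothing added the two barriers lie 12.2 kcal/mol apart; this step is one of the 63 steps counted.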